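`CC(C)[C@@H:9]([CH2:5][CH:2]=[CH2:3])[CH:6]=[CH2:1]>>CC(C)/[CH:9]=[CH:6]/[CH2:1][CH2:3][CH:2]=[CH2:5]`

`CS[C@@H:9]([CH2:5][CH:2]=[CH2:3])[CH:6]=[CH2:1]>>CS/[CH:9]=[CH:6]/[CH2:1][CH2:3][CH:2]=[CH2:5]`

Taken from left to right as drawn, the one reaction is a Cope rearrangement and so is the other.

One group separates the two reactions: where the isopropyl member has an isopropyl group on C9, the methylthio member has a methylthio group, joined to C9 through sulfur. The left-hand side of each reaction is an open-chain diene in which C9 is bonded to C5 and to C6, with double bonds joining C6 to C1 and C2 to C3. The right-hand side is an open-chain diene whose chain runs C9, C6, C1, C3, C2, C5. It has a new bond, C3-C1, and C5-C9 is lost. C3-C2 drops to a single bond, and so does C6-C1. C2-C5 rises to a double bond, and so does C9-C6. The changed group stands on C9 on both sides, directly on an atom whose bonds change. On the left C9 is a saturated carbon; on the right it is a carbon of the double bond C9-C6, with the group trans to C1.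

The four numbers rest on the structures optimised at B3LYP-D3(BJ)/def2-SVP, on which the harmonic frequencies are computed at the same level; two reaction energies within 1.0 kcal/mol of each other are too close to call; otherwise the more negative one is named as the lower; a reaction energy is, for both members, the difference between the reactant and the product, each at its lowest located minimum, left-hand side subtracted from right-hand side; the reaction energies compared come from the single level B3LYP-D3(BJ)/def2-SVP, for the gas phase; each free energy is that of ideal gases at 1 atm and 298.15 K.

The reaction energies in electronic energy are -2.7 kcal/mol (the isopropyl member) and -0.7 kcal/mol (the methylthio member): the isopropyl member is lower in reaction energy by 2.0 kcal/mol.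

For the reaction energy in free energy the calculation returns -4.0 kcal/mol for the isopropyl member and -1.3 kcal/mol for the methylthio member; the isopropyl member's reaction energy is the lower of the two, by 2.7 kcal/mol.

The methylthio member's reaction energy less the isopropyl member's equals the energy of an exchange on paper, in which the methylthio member's reaction runs forwards and the isopropyl member's backwards.

The shifts from electronic energy to free energy are -1.3 kcal/mol (the isopropyl member) and -0.6 kcal/mol (the methylthio member); the difference was +2.0 kcal/mol and becomes +2.7 kcal/mol: a change of 0.7 kcal/mol.

The count for this class covers 218 pairs built from 172 reactions: 0.7 kcal/mol is the median size of a difference's change, 0.6 kcal/mol that of a reaction energy's shift; in eight pairs out of ten the change is 1.1 kcal/mol or less; a lower member can be named in electronic energy in 157 pairs: in free energy the same member is lower in 135, the other in none, and the call is too close in 22; that count includes this pair.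

Looking ahead to the next pair of this class, the difference in electronic energy serves as the estimate in free energy, to within 1.1 kcal/mol eight times out of ten; the lower member stays the lower in 135 of 157 pairs that can be ranked; here the difference is no steadier than a single reaction energy, whose median shift is 0.6 kcal/mol against 0.7 kcal/mol; the counts compare one setting with the other and give no verdict on the harmonic treatment.

The rule, applied to this pair, misses by 0.7 kcal/mol, within the 1.1 kcal/mol allowed; and the isopropyl member keeps the lower reaction energy from electronic energy to free energy.

How often such an estimate holds was counted on some computed cases of the class; for further cases it may hold less often.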